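Every atom and every bond stay in place across this step, and the start and the end share one drawing: `[CH2:6]1[N:1]([C:2]2(CCN(C(=O)c3n(C)c(c(-c4ccc(cc4Cl)Cl)c3)-c3ccc(cc3)Cl)CC2)C(=O)N)[CH2:4][CH2:3][CH2:5][CH2:7]1`. The moving part is the ring of N1, C4, C3, C5, C7 and C6, closed by the bond C6-N1. C3, C5 and C7 carry hydrogens alone, and N1 bears the ring's only substituent, C2. That carbon holds a carboxamide group and belongs to a second piperidine ring, whose nitrogen is acylated by a pyrrole carrying a methyl group, a chlorophenyl ring and a dichlorophenyl ring. The motion is a piperidine ring passing out of its chair. The chair is the one in which C2 on N1 is equatorial. From the chair the ring passes to a twist-boat. Geometries and energies were taken from OrbMol v2, which is a neural network potential.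

The forecaster began from the saturated ring holding N1 and took the ordinary chair-to-twist-boat change as its baseline, with a half-chair-like crest where several ring torsions are forced toward eclipsing and a shallow basin beyond it. Nitrogen in place of a ring carbon looked likely to lower the cost slightly, as N1 has a lone pair instead of hydrogens and its bonds to C4 and C6 deform easily. The decisive feature seemed to be C2, whose substituents press even from the equatorial site against the hydrogens on C4 and C6, leaving the starting chair already strained. Flattening at N1 and twisting around C4-N1-C6 could ease those contacts and bring crest and twist-boat down a little, though the forecaster held that relief to be modest, given the eclipsing still gained at C3, C5 and C7. The amide hydrogen could point at the lone pair on N1 in the chair, and distortion of that weak contact might offset some of the relief, yet rotation about C2 could preserve most of it. The distant pyrrole amide with its attached rings was treated as a spectator. The forecast settled on a barrier slightly below the usual carbocyclic value and a twist-boat moderately uphill.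

The calculation followed the ring from start to end, with its pucker and the bond angles around N1 as the coordinates to watch. The potential was built to copy ωB97M-V/def2-TZVPD. At the top the total pucker of the ring comes to 0.62 Å; it is 0.59 Å in the chair and 0.81 Å in the twist-boat. At the top the total of the bond angles around N1 comes to 337°; it is about 340° in the chair and about 340° in the twist-boat. The measure is gas-phase electronic energy, from the starting form. The step crosses a 10.5 kcal/mol barrier. The path started from one starting conformer. The guess for the barrier, 9.5 kcal/mol, came out 1.0 kcal/mol too low. Counted from the start, the final form is 5.1 kcal/mol higher. The forecast of 4.5 kcal/mol for the end minus the start proved 0.6 kcal/mol too low. The twist-boat is held by a barrier of 5.4 kcal/mol for the way back. This is the first leg of a ring inversion; the way on to the other chair was not computed.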